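In `C[C:1](=O)[CH2:7]/[N:6]=[CH:4]/O>>C[C:1](=O)[N:6]1[CH:4](O)[CH2:7]1`, C7-C4 forms, C1-N6 forms and C7-C1 breaks. A carbon-carbon bond forms, a carbon-nitrogen bond forms, a carbon-carbon bond breaks and a carbon-nitrogen double bond becomes a single bond: this pattern the step shares with the other members of its class, steps that start from one molecule, all from a public data set, all recomputed alike. In the steps of one class the same bonds change and the same ones share an atom; the members have at most 10 non-hydrogen atoms.

What is the reactant? It is an open chain with a ketone at one end. The carbonyl carbon C1 bears a methyl group, the carbonyl oxygen and the methylene carbon C7. C7 is bonded to N6, and N6 carries a double bond to C4. C4 bears a hydroxyl group and one hydrogen.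

What has to happen among the four reacting atoms? C7-C1 breaks, which frees the acetyl group from the methylene carbon. C1-N6 forms, a new bond from the carbonyl carbon to the nitrogen. C7-C4 forms, a new bond from the methylene carbon to the carbon with the hydroxyl group. C4-N6 drops to a single bond. At the saddle point C1, C7, C4 and N6 form a ring of four atoms.

What is new in the product? It holds a ring of three atoms, an aziridine closed by N6, C4 and C7. The nitrogen now bears the acetyl group, so the carbonyl group belongs to an amide.

Both barriers are electronic energies in the gas phase, counted from the minimum at the reactant end of the path, on geometries from B3LYP-D3(BJ)/def2-SVP.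

This step's barrier reads 81.2 kcal/mol at M06-2X/def2-TZVP and 83.4 kcal/mol at ωB97M-V/def2-TZVP, a move by +2.2 kcal/mol. Among the 101 steps of its class computed alike the median move is +0.7 kcal/mol; between -1.2 kcal/mol and +2.2 kcal/mol lie eight of ten: this step lies at the upper edge of that span. Here the allowance outweighs the class's median move, +0.7 kcal/mol; for a next step of this class computed alike, add the class's median to its barrier at M06-2X/def2-TZVP and allow 1.9 kcal/mol either way for the barrier at ωB97M-V/def2-TZVP: in the class itself that held for eight of ten or more of the steps. If nothing is added, this step's barrier at M06-2X/def2-TZVP is 2.2 kcal/mol off the one at ωB97M-V/def2-TZVP; the sum with the median, 81.9 kcal/mol, is 1.5 kcal/mol off, within the allowance. The 101 steps counted include this step.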